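How far along its path does the saddle point of this step lie, and where does that place the step among the others of its class?

In `[N-:1]=[N+:3]=[O:8].CC(=O)C1=CC(=O)[CH:9]=[CH:7]C1=O>>CC(=O)C1=CC(=O)[C@H:9]2[O:8][N:3]=[N:1][C@H:7]2C1=O`, the alkene carbons C9 and C7 each carry one hydrogen, and a double bond joins them inside a six-membered ring. Each of the two also has a ring carbonyl group as its neighbour. The carbonyl carbon next to C7 is bonded to the ring carbon that bears the acetyl group, while the carbonyl carbon next to C9 is bonded to the ring carbon that carries a hydrogen; that carbon and the acetyl-bearing carbon share the second double bond of the ring. The acetyl group therefore sits on neither reacting carbon. This molecule, `CC(=O)C1=CC(=O)C=CC1=O`, is an acetyl-substituted benzoquinone. Its partner, `[N-:1]=[N+:3]=[O:8]`, is a chain of three atoms, N1, N3 and O8, drawn with two double bonds, with a negative formal charge on the terminal N1 and a positive formal charge on the central N3. As drawn, from left to right, this step is a 1,3-dipolar cycloaddition of nitrous oxide to an alkene.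

The two ends of the chain go to the two alkene carbons: O8-C9 forms and N1-C7 forms, both in the same step. C9-C7 drops to a single bond, and O8-N3 drops to a single bond. No hydrogen moves, and the acetyl group, the two ring carbonyl groups and the second ring double bond stand unchanged in the drawing.

The product, `CC(=O)C1=CC(=O)[C@H:9]2[O:8][N:3]=[N:1][C@H:7]2C1=O`, has a new five-membered ring made of C9, O8, N3, N1 and C7, and this ring shares C9-C7 with the six-membered ring. In it, N1 and N3 carry no formal charge and remain joined by a double bond. C9 and C7 now have four single bonds each: C9 to its hydrogen, O8, C7 and a carbonyl carbon, and C7 to its hydrogen, N1, C9 and the other carbonyl carbon.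

At the saddle point, the reacting atoms form a ring of five atoms, with O8-C9 and N1-C7 both on their way.

Energies are electronic, at B3LYP-D3(BJ)/def2-SVP in the gas phase, counted from the complex of the two partners; how far a bond has come means the share made of its change in Wiberg bond order between the path's two ends. This step's barrier is 30.5 kcal/mol and its reaction energy +9.5 kcal/mol. The saddle point has O8-C9 at 2.00 Å (bond order 0.38) and N1-C7 at 1.94 Å (bond order 0.48). There the two forming bonds have come 46% of their way on the mean; in its class, 71 steps computed alike, the median is 42% and eight of ten lie between 39% and 46%: this step lies at the upper edge of that span, within a point of its end. These steps split at their median reaction energy, +0.9 kcal/mol: the half with the lower reaction energies has its saddle points at a median of 40%, the other half at 44%: in this class the bonds have come less far at the saddle points of the steps with the lower reaction energies; this step is of the half with the higher reaction energies. Three classes, computed alike and ordered by their median reaction energies, each with that median and, behind it, the median of how far the bonds have come at its saddle points: a 1,3-dipolar cycloaddition of a nitrile ylide to an alkene, 166 steps: -61.9 kcal/mol, 23%; a Wolff rearrangement, 90 steps: -23.2 kcal/mol, 40%; this step's class, 71 steps: +0.9 kcal/mol, 42%. On a next step of this step's class allow for 4 points to either side of the class's median: eight of ten or more of its steps lie within that; less far the lower that next step's reaction energy. For steps of this kind the more reliable ωB97M-V/def2-TZVP puts the reaction energy about 6 kcal/mol lower than B3LYP-D3(BJ)/def2-SVP does, which would make it about +4 kcal/mol for this step. At ωB97M-V/def2-TZVP the median reaction energy for this step's class would be about -5 kcal/mol in place of +0.9 kcal/mol, so over half of the steps counted for it are downhill, not uphill. At ωB97M-V/def2-TZVP the median reaction energy for the 1,3-dipolar cycloaddition of a nitrile ylide to an alkene would be about -70 kcal/mol in place of -61.9 kcal/mol. At ωB97M-V/def2-TZVP the median reaction energy for the Wolff rearrangement would be about -33 kcal/mol in place of -23.2 kcal/mol.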